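Groups on the reacting atoms, straight off the drawing, for my own later use: `C/[N:4]=[C:6](\C)[O:2][C:3](=O)c1ccc([N+](=O)[O-])cc1>>C[N:4]([C:6](C)=[O:2])[C:3](=O)c1ccc([N+](=O)[O-])cc1`. As drawn, from left to right, this step is a Mumm rearrangement.

Left side first. N4 carries a methyl group and is double-bonded to C6, which gives this nitrogen two neighbours, both carbon. C6 carries a second methyl group and O2. O2 is the bridge: it has two neighbours, C6 and C3. C3 is a carbonyl carbon with its own doubly bonded oxygen, and its third neighbour is a benzene ring with a nitro group para to the point of attachment. On this side N4 has no bond to C3.

Right side: the molecule is an imide. N4 has three carbon neighbours: its methyl group, C6 and C3. C6 is the carbonyl carbon of an acetyl group, with O2 as its oxygen, and O2 now has C6 as its one neighbour. C3 is the carbonyl carbon of a para-nitrobenzoyl group.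

New on the product side is N4-C3. Gone is O2-C3. C3 passes from O2 to N4, the two atoms that flank C6. Around C6, C6-O2 rises to a double bond and C6-N4 drops to a single bond. The drawing has one molecule on each side, with the same atoms in both, so the step is an isomerisation within a single molecule.

Electronic energies in the gas phase are used throughout; one set of geometries, optimised at B3LYP-D3(BJ)/def2-SVP, serves both levels; by reaction energy is meant the difference between the reactant and the product, each at its lowest located minimum. This step's reaction energy is -14.3 kcal/mol at B3LYP-D3(BJ)/def2-SVP and -12.7 kcal/mol at ωB97M-V/def2-TZVP, a shift of +1.6 kcal/mol. Within the class, over 147 counted steps, the same change of level shifts the reaction energy by +2.3 kcal/mol in the median, by +1.5 kcal/mol to +3.1 kcal/mol in eight of ten; this step is among those counted and lies inside that span. For a further step in this class, the estimate of the reaction energy at ωB97M-V/def2-TZVP is the value at B3LYP-D3(BJ)/def2-SVP plus 2.3 kcal/mol, usually to within 0.8 kcal/mol (how far that span reaches from its median); the margin tells how well the one level can stand in for the other in this class, not how accurate either is. Worked on this step, -14.3 kcal/mol plus 2.3 kcal/mol makes -12.0 kcal/mol; the value computed at ωB97M-V/def2-TZVP is -12.7 kcal/mol; the two values lie 0.7 kcal/mol apart, inside the margin.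

How often such an estimate holds was counted on some computed cases of the class; for further cases it may hold less often.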